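What can be read off the drawn structures without any number? The reactant `Brc1ccc([C@@H:9]2[CH:6]=[CH:8][CH:3]=[CH:2]2)cc1` has a five-membered carbon ring. Its one saturated corner is C9, and C9 carries two things besides its ring neighbours: the hydrogen H9 and a bromophenyl group. The bromine sits at the opposite end of that aryl ring. C9 is joined within the five-membered ring to C6 and to C2. The drawn double bonds are C6-C8 and C3-C2. In the product `Brc1ccc([C:9]2=[CH:6][CH:8]=[CH:3][CH2:2]2)cc1` the hydrogen stands on C2, the aryl group is still on C9, and the saturated corner is now C2. So H9-C9 breaks and H9-C2 forms. Around the ring, C9-C6 rises to a double bond and C6-C8 drops to a single bond. Likewise C8-C3 rises to a double bond and C3-C2 drops to a single bond.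

What would one expect before seeing any number? The forecaster reasoned that the hydrogen moves along the edge of a cyclic array of six electrons and needs no intermediate, so the path should run in one stage. The forecaster thought that the aryl group, conjugated with the diene only in the product, would pull the transition state toward the reactant side. It reasoned nonetheless that a shift of this type is intrinsically symmetric, so the guessed position was central. The two bonds to H9 were expected to change together. For the height, the forecaster argued from the unsubstituted ring and expected the new conjugation to trim the barrier slightly.

To test any of this, conventions have to be fixed. For the energies, what follows is electronic energy at B3LYP-D3(BJ)/def2-SVP in the gas phase wherever nothing else is named, with each barrier counted from the minimum at the reactant end of the path. For the bonds, by bond order is meant the Wiberg bond order in the IAO basis.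

Where does H9 stand near the reactant end of the path, and what has been paid by then? In the calculation, at 7% of the stretch of the path in which the bonds change the electronic energy at B3LYP-D3(BJ)/def2-SVP in the gas phase is 9.2 kcal/mol above the minimum at the reactant end of the path, with H9-C2 at 1.89 Å (bond order 0.04), H9-C9 at 1.13 Å (0.82).

The next thing to know is the top of the profile. The calculation finds a barrier in electronic energy above the minimum at the reactant end of the path at B3LYP-D3(BJ)/def2-SVP in the gas phase that comes to 23.2 kcal/mol. Does a second functional on the same geometry tell something else? Beside it stands a barrier in electronic energy above the minimum at the reactant end of the path at ωB97M-V/def2-TZVP//B3LYP-D3(BJ)/def2-SVP in the gas phase that comes to 24.3 kcal/mol. On the height, the blind forecast of 24.0 kcal/mol for the barrier in electronic energy above the minimum at the reactant end of the path at B3LYP-D3(BJ)/def2-SVP in the gas phase lies 0.8 kcal/mol over the calculated value and counts as a hit.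

Where on the path does that top lie? The transition state comes at 51% of the stretch of the path in which the bonds change. As to position, the blind forecast that the transition state would be central holds: judged by how far the bond changes have come, the transition state is central.

A sceptic then asks about each bond to H9 separately. For the bond to C9, H9-C9 is half changed at 51% of the stretch of the path in which the bonds change. For the bond to C2, H9-C2 is half changed at 54% of that stretch. Concerning the sequence, the blind forecast that the two bonds would change together along the path is left without a verdict here.

Is there any pause along the way? The forecast that the path would run in one stage holds: along the path the bonds change in one stage.

What remains is to look at H9 and its two carbon partners near the product end. There at 97% of the stretch of the path in which the bonds change the electronic energy at B3LYP-D3(BJ)/def2-SVP in the gas phase is 2.1 kcal/mol above the minimum at the reactant end of the path, with H9-C2 at 1.13 Å (bond order 0.85), H9-C9 at 1.85 Å (0.04).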